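`CC[N:4]=[N+:6]=[N-:3].COC(=O)C[C:2]#[C:7]C>>CC[n:4]1[n:6][n:3][c:2](CC(=O)OC)[c:7]1C`

`C=C[N:4]=[N+:6]=[N-:3].COC(=O)C[C:2]#[C:7]C>>C=C[n:4]1[n:6][n:3][c:2](CC(=O)OC)[c:7]1C`

The two reactions drawn here belong to one class: read from left to right, each is a 1,3-dipolar cycloaddition of an azide to an alkyne.

The alkyne is the same in the ethyl member and the vinyl member. It is an internal alkyne with a triple bond between C2 and C7. C7 carries a methyl group, and C2 carries a methylene joined to a methyl ester. The azide part is built the same way in both: a chain of three nitrogens, N4, N6 and N3, with the plus charge on the middle atom N6 and the minus charge on the end atom N3. In both reactions two new bonds form, N4-C7 and N3-C2, and they tie the ends of the azide chain to the ends of the alkyne. No bond breaks as drawn. The one change is the group on N4: the ethyl member has a saturated two-carbon ethyl group there, and the vinyl member has a vinyl group with its own carbon-carbon double bond. That group sits directly on a reacting atom, one that takes on a new bond. The products are five-membered triazole rings built from N4, N6, N3, C2 and C7. Each has the methyl group on C7 and the ester arm on C2, with ethyl on N4 in the ethyl member's product and vinyl on N4 in the vinyl member's product.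

Both members' barriers are counted from the separated molecules; the kind of energy and the medium stay the same throughout: electronic energy, in the gas phase; gaps of 1.0 kcal/mol or less are left uncalled; each structure is the one optimised at B3LYP-D3(BJ)/def2-SVP, whatever the level of its energy.

The barriers at B3LYP-D3(BJ)/def2-SVP are 14.4 kcal/mol for the ethyl member and 13.0 kcal/mol for the vinyl member; between the two lies a gap of 1.4 kcal/mol, the vinyl member being the lower.

For the ethyl member the barrier at ωB97M-V/def2-TZVP is 20.0 kcal/mol, for the vinyl member it is 19.4 kcal/mol: the two lie 0.6 kcal/mol apart, too close to call.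

The change from B3LYP-D3(BJ)/def2-SVP to ωB97M-V/def2-TZVP moves the ethyl member's barrier by +5.6 kcal/mol and the vinyl member's by +6.4 kcal/mol; taken as the vinyl member's barrier less the ethyl member's, the gap is -1.4 kcal/mol at B3LYP-D3(BJ)/def2-SVP and -0.6 kcal/mol at ωB97M-V/def2-TZVP, a move of 0.8 kcal/mol.

Across 420 counted pairs of 327 reactions in this class, by size, the median move is 6.0 kcal/mol for a barrier and 0.4 kcal/mol for a gap, and eight gaps of ten move by 0.7 kcal/mol or less; counted over the 226 pairs whose gap is called at B3LYP-D3(BJ)/def2-SVP: the same order at ωB97M-V/def2-TZVP in 192, the other order in 1, too close to call in 33; the count takes in this pair too.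

Should a further pair of this class come up, the gap at B3LYP-D3(BJ)/def2-SVP carries over to ωB97M-V/def2-TZVP as it is, within 0.7 kcal/mol in eight cases of ten; the barriers themselves move at least twice as far: 6.0 kcal/mol in the median against 0.4 kcal/mol; what is counted is what the change of level does to a pair's gap, not the error of either level.

The gap of this pair moves by 0.8 kcal/mol, which lies beyond the 0.7 kcal/mol that covers eight cases of ten; the order of the two is called at B3LYP-D3(BJ)/def2-SVP and too close to call at ωB97M-V/def2-TZVP.

How often such an estimate holds was counted on some computed cases of the class; for further cases it may hold less often.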